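`C[Si](C)(C)[C:4]([CH:1]=[CH2:5])=[CH2:2].FC(F)[CH:9]=[O:6]`

Two bonds have to be made here, C5-C9 and C2-O6, and this is the step on the board: `C[Si](C)(C)[C:4]([CH:1]=[CH2:5])=[CH2:2].FC(F)[CH:9]=[O:6]>>C[Si](C)(C)[C:4]1=[CH:1][CH2:5][C@H:9](C(F)F)[O:6][CH2:2]1`. Let us read the drawing slowly. C2 and C5 are the two methylene ends of `[CH2:5]=[CH:1][C:4](=[CH2:2])[Si](C)(C)C`, and the trimethylsilyl group stands on C4. In `[O:6]=[CH:9]C(F)F`, C9 carries the difluoromethyl group and a double bond to O6.

The step drawn here, read from left to right, is a hetero-Diels-Alder reaction of a diene with a heterodienophile.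

The two new bonds are joined by changes in the drawn bonds of both molecules. C5-C1 drops to a single bond, C4-C2 drops to a single bond, and C9-O6 drops to a single bond, while C1-C4 rises to a double bond. Walking round `C[Si](C)(C)[C:4]1=[CH:1][CH2:5][C@H:9](C(F)F)[O:6][CH2:2]1`, we pass C4, C1, C5, C9, O6 and C2 and arrive back at C4: a ring of six atoms, with the trimethylsilyl group on C4.

Between these two drawings lies a saddle point. It is endo, with the difluoromethyl group as the reference, and there the reacting atoms form a ring of six atoms. The saddle point and the minima on both sides are optimised at B3LYP-D3(BJ)/def2-SVP, and PBE0-D3(BJ)/def2-TZVP and ωB97X-D/def2-TZVP enter as single points on those structures. What does going to PBE0-D3(BJ)/def2-TZVP do to the barrier, and what does going to ωB97X-D/def2-TZVP do? And how high is the barrier at each level?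

Here the level is B3LYP-D3(BJ)/def2-SVP in the gas phase, energies are told in electronic energy and a barrier is measured from the separated molecules, save where something else is named. We take the shifts in turn. Set against B3LYP-D3(BJ)/def2-SVP, PBE0-D3(BJ)/def2-TZVP//B3LYP-D3(BJ)/def2-SVP moves the barrier, counted from the separated molecules, by 0.9 kcal/mol: the two values count as about the same; both barriers are in electronic energy in the gas phase. For the other single-point level, set against B3LYP-D3(BJ)/def2-SVP, ωB97X-D/def2-TZVP//B3LYP-D3(BJ)/def2-SVP raises the barrier, counted from the separated molecules, by 7.0 kcal/mol; both barriers are in electronic energy in the gas phase.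

Now we write up the barriers themselves, in the same order. Keeping the structures of the saddle point and of the minima on both sides as B3LYP-D3(BJ)/def2-SVP gave them, the barrier in electronic energy above the separated molecules in the gas phase is 11.1 kcal/mol at B3LYP-D3(BJ)/def2-SVP, 12.0 kcal/mol at PBE0-D3(BJ)/def2-TZVP and 18.1 kcal/mol at ωB97X-D/def2-TZVP.

That leaves the two ends of the arrow: the separate molecules on the left and `C[Si](C)(C)C1=CC[C@H](C(F)F)OC1` on the right. What lies between them? The calculation puts the step at a reaction energy of -36.4 kcal/mol between the separate, relaxed molecules of the two sides, in electronic energy at B3LYP-D3(BJ)/def2-SVP in the gas phase. Beside it we write a reaction energy of -39.7 kcal/mol between the separate, relaxed molecules of the two sides, in electronic energy at PBE0-D3(BJ)/def2-TZVP//B3LYP-D3(BJ)/def2-SVP in the gas phase. The remaining entry on the board is a reaction energy of -35.2 kcal/mol between the separate, relaxed molecules of the two sides, in electronic energy at ωB97X-D/def2-TZVP//B3LYP-D3(BJ)/def2-SVP in the gas phase.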